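The bonds to make in `C[N-:6][N+:2]#[C:9]c1ccc(F)cc1.C[N:7]=[CH2:5]>>C[N:6]1[N:2]=[C:9](c2ccc(F)cc2)[N:7](C)[CH2:5]1` are C9-N7 and N6-C5. As drawn, from left to right, this step is a 1,3-dipolar cycloaddition of a nitrile imine to an imine. On the left, the nitrile imine has three reacting atoms in a row: C9, N2 and N6. C9 is triple-bonded to N2, which bears the formal plus charge, and N2 is singly bonded to N6, which bears the formal minus charge. N6 carries a methyl group. C9 carries a phenyl ring with a fluorine para to the point of attachment. N2 has no substituent. The imine beside it has two reacting atoms: N7, which carries a methyl group, is double-bonded to C5, a methylene end with two hydrogens. On the right stands one neutral molecule, a five-membered ring whose atoms run N6, N2, C9, N7, C5 and back to N6. No atom of the product has a formal charge. No pair of atoms bonded on the left comes apart on the right. What goes is part of two multiple bonds: C9-N2 stands as a double bond in the ring, and N7-C5 drops to a single bond. Electronic energies in the gas phase are used throughout; each reaction energy is taken between the separate, relaxed molecules of the two sides; both levels are run on one set of geometries, from B3LYP-D3(BJ)/def2-SVP. From M06-2X/def2-TZVP to ωB97M-V/def2-TZVP this step's reaction energy goes from -63.8 kcal/mol to -66.5 kcal/mol: a shift of -2.7 kcal/mol. Among the 49 steps counted for this class, the median shift is -2.6 kcal/mol and eight of ten fall between -3.2 kcal/mol and -1.9 kcal/mol; this step, one of those counted, lies inside that span. For a further step of this class, the estimate of the reaction energy at ωB97M-V/def2-TZVP is the value at M06-2X/def2-TZVP less 2.6 kcal/mol; 0.7 kcal/mol is the margin, as far as that span reaches from the median; it is the shift's spread that the margin measures: how near either level comes to the true value is another matter. Worked on this step, -63.8 kcal/mol less 2.6 kcal/mol makes -66.4 kcal/mol, where ωB97M-V/def2-TZVP gives -66.5 kcal/mol; the difference, 0.1 kcal/mol, is inside the margin.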